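Question: in the step `C[C:1]1(C)[S:6][CH:3]=[CH:9][CH:8]=[C:7]1c1cccnc1>>C[C:1](C)=[C:7](c1cccnc1)/[CH:8]=[CH:9]\[CH:3]=[S:6]`, which bonds change, and what margin belongs to the computed result when it is carried to a further step of the same class?

Two methyl groups sit on C1, which is bonded to S6 and to C7. C7 bears a pyridine ring, joined through a carbon atom that has one ring carbon between itself and the nitrogen. C3, C8 and C9 each carry one hydrogen.

As drawn, from left to right, this step is a six-electron ring opening of a 2H-thiopyran, in which the bond from sulfur to the saturated ring carbon breaks, to an open-chain thiocarbonyl compound with a cis middle double bond.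

The reactant `C[C:1]1(C)[S:6][CH:3]=[CH:9][CH:8]=[C:7]1c1cccnc1` has a six-membered ring that holds one sulfur atom. Its ring double bonds are C7-C8 and C9-C3, and S6 has two carbon neighbours, C1 and C3. The product `C[C:1](C)=[C:7](/[CH:8]=[CH:9]\[CH:3]=[S:6])c1cccnc1` is an open chain that runs from C1 through C7, C8 and C9 to C3 and ends in S6. S6-C1 breaks. S6-C3 rises to a double bond, which leaves C3 as a thiocarbonyl carbon and S6 with one neighbour. C1-C7 rises to a double bond, and C8-C9 rises to a double bond. C7-C8 drops to a single bond, and C9-C3 drops to a single bond.

The energies are electronic, in the gas phase; a reaction energy is the difference between the reactant and the product, each at its lowest located minimum; the geometries come from B3LYP-D3(BJ)/def2-SVP and stay the same at both levels. This step's reaction energy is 15.3 kcal/mol at B3LYP-D3(BJ)/def2-SVP and 20.5 kcal/mol at ωB97M-V/def2-TZVP; that is a shift of +5.2 kcal/mol. Within the class, over 290 counted steps, the shift has its median at +5.6 kcal/mol; +3.8 kcal/mol to +7.0 kcal/mol holds eight of ten; this step, one of those counted, lies inside that span. On a further step of the class, its reaction energy at B3LYP-D3(BJ)/def2-SVP plus 5.6 kcal/mol stands for the one at ωB97M-V/def2-TZVP, give or take 1.8 kcal/mol, that span's farthest reach from its median; that margin is on the change of level alone. For this step the rule yields 15.3 kcal/mol plus 5.6 kcal/mol, that is 20.9 kcal/mol, where ωB97M-V/def2-TZVP gives 20.5 kcal/mol; the difference, 0.4 kcal/mol, is inside the margin.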